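`Clc1ccccc1-c1cc[c:2]([N:3]=[N+:9]=[N-:5])[n:6]c1`

Look at the drawing with me. On a pyridine ring, C2 carries an azide group through N3, and the chain runs on through N9 to its end atom, N5. Right beside C2 stands the ring nitrogen N6. Across the ring from C2 sits a phenyl group with a chlorine on it.

Here is the step as drawn: `Clc1ccccc1-c1cc[c:2]([N:3]=[N+:9]=[N-:5])[n:6]c1>>Clc1ccccc1-c1cc[c:2]2[n:3][n:9][n:5][n:6]2c1`

As drawn, from left to right, this step is an azide-tetrazole ring closure.

What must happen between the two sides? Read them and you see that N6-N5 forms. Now count the rings of the product: a five-membered ring shares an edge with the six-membered one, and the chlorophenyl group stays where it was.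

Where do the structures come from? The saddle point and the minima on both sides were optimised at B3LYP-D3(BJ)/def2-SVP in the gas phase, and every other level here is a single point on those structures. So what is open? How far does the barrier differ from level to level, and in which direction? What becomes of the reaction energy? A word on the convention: what follows is electronic energy at B3LYP-D3(BJ)/def2-SVP in the gas phase wherever nothing else is named, with each barrier counted from the reactant at its lowest located minimum.

I take the levels one functional after another, and under each functional one basis set after another. Begin with the level whose basis set is the geometry's own. Going from B3LYP-D3(BJ)/def2-SVP to B3LYP/def2-SVP//B3LYP-D3(BJ)/def2-SVP, in electronic energy in the gas phase, moves the barrier, counted from the reactant at its lowest located minimum, by 0.7 kcal/mol, which counts as about the same. Now the other basis set under that functional. Going from B3LYP-D3(BJ)/def2-SVP to B3LYP/6-31G(d)//B3LYP-D3(BJ)/def2-SVP, in electronic energy in the gas phase, lowers the barrier, counted from the reactant at its lowest located minimum, by 2.1 kcal/mol (this shift includes the effect of dropping the dispersion correction). Then comes the second functional, with that same basis set. Going from B3LYP-D3(BJ)/def2-SVP to M06-2X/6-31G(d)//B3LYP-D3(BJ)/def2-SVP, in electronic energy in the gas phase, moves the barrier, counted from the reactant at its lowest located minimum, by 0.6 kcal/mol, which counts as about the same. Finally, the second functional with its own basis set. Going from B3LYP-D3(BJ)/def2-SVP to M06-2X/6-311+G(d,p)//B3LYP-D3(BJ)/def2-SVP, in electronic energy in the gas phase, raises the barrier, counted from the reactant at its lowest located minimum, by 2.0 kcal/mol.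

How high is the barrier itself, then? The geometry's own level gives a barrier of 20.6 kcal/mol in electronic energy above the reactant at its lowest located minimum at B3LYP-D3(BJ)/def2-SVP in the gas phase. Taking the levels in the same order, you first meet a barrier of 21.3 kcal/mol in electronic energy above the reactant at its lowest located minimum at B3LYP/def2-SVP//B3LYP-D3(BJ)/def2-SVP in the gas phase. Next in line stands a barrier of 18.5 kcal/mol in electronic energy above the reactant at its lowest located minimum at B3LYP/6-31G(d)//B3LYP-D3(BJ)/def2-SVP in the gas phase. The third entry is a barrier of 21.2 kcal/mol in electronic energy above the reactant at its lowest located minimum at M06-2X/6-31G(d)//B3LYP-D3(BJ)/def2-SVP in the gas phase. The list closes with a barrier of 22.6 kcal/mol in electronic energy above the reactant at its lowest located minimum at M06-2X/6-311+G(d,p)//B3LYP-D3(BJ)/def2-SVP in the gas phase.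

And the two ends of the step, reactant against product? The calculation puts them at a 1.6 kcal/mol reaction energy in electronic energy between the separate, relaxed molecules of the two sides at B3LYP-D3(BJ)/def2-SVP in the gas phase. In the same order of levels, you then have a 2.4 kcal/mol reaction energy in electronic energy between the separate, relaxed molecules of the two sides at B3LYP/def2-SVP//B3LYP-D3(BJ)/def2-SVP in the gas phase. Next you read a -0.9 kcal/mol reaction energy in electronic energy between the separate, relaxed molecules of the two sides at B3LYP/6-31G(d)//B3LYP-D3(BJ)/def2-SVP in the gas phase. The second functional brings a -4.6 kcal/mol reaction energy in electronic energy between the separate, relaxed molecules of the two sides at M06-2X/6-31G(d)//B3LYP-D3(BJ)/def2-SVP in the gas phase. Its last entry is a -2.3 kcal/mol reaction energy in electronic energy between the separate, relaxed molecules of the two sides at M06-2X/6-311+G(d,p)//B3LYP-D3(BJ)/def2-SVP in the gas phase.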